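Let us put the step on the board: `C[CH:6]=[N+:4]=[N-:5].C/[CH:7]=[N:2]/c1ccc(F)cc1>>C[C@H:6]1[N:4]=[N:5][N:2](c2ccc(F)cc2)[C@@H:7]1C`. Two bonds have to be made, C6-C7 and N5-N2. None of the drawn bonds breaks outright: C6-N4 drops to a single bond, and C7-N2 drops to a single bond. C6 carries a methyl group and N4; C7 carries a methyl group and N2; N2 carries the fluorophenyl ring. The product holds a ring of five atoms, C6, N4, N5, N2 and C7.

As drawn, from left to right, this step is a 1,3-dipolar cycloaddition of a diazo compound to an imine.

How high is the saddle point on the way to that ring? And when we say "the barrier", which of the numbers that we can quote for this one saddle point do we mean?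

Unless something else is named, an energy here is an electronic energy at ωB97M-V/def2-TZVP on geometries from B3LYP-D3(BJ)/def2-SVP in the gas phase, and a barrier is counted from the separated molecules. We begin on that footing, where the calculation gives a 15.2 kcal/mol barrier in electronic energy above the separated molecules at ωB97M-V/def2-TZVP//B3LYP-D3(BJ)/def2-SVP in the gas phase.

Now we climb through the kinds of energy, one rung at a time. Zero-point energy is the energy that the vibrations of a molecule retain at absolute zero. With that term counted, we have a 17.0 kcal/mol barrier in electronic energy with zero-point energy above the separated molecules at ωB97M-V/def2-TZVP//B3LYP-D3(BJ)/def2-SVP in the gas phase. Going from electronic energy to electronic energy with zero-point energy at B3LYP-D3(BJ)/def2-SVP in the gas phase raises the barrier, counted from the separated molecules, by 1.8 kcal/mol. Enthalpy comes next, with a 16.1 kcal/mol barrier in enthalpy above the separated molecules at ωB97M-V/def2-TZVP//B3LYP-D3(BJ)/def2-SVP in the gas phase. Going from electronic energy to enthalpy at B3LYP-D3(BJ)/def2-SVP in the gas phase moves the barrier, counted from the separated molecules, by 0.9 kcal/mol, which counts as about the same.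

Free energy is the next rung, with a 29.8 kcal/mol barrier in free energy (harmonic, 1 atm) above the separated molecules at ωB97M-V/def2-TZVP//B3LYP-D3(BJ)/def2-SVP in the gas phase. Going from electronic energy to free energy (harmonic, 1 atm) at B3LYP-D3(BJ)/def2-SVP in the gas phase raises the barrier, counted from the separated molecules, by 14.6 kcal/mol. Once the low modes get their own treatment, the calculation arrives at a 30.6 kcal/mol barrier in free energy (low modes after Grimme, 1 atm) above the separated molecules at ωB97M-V/def2-TZVP//B3LYP-D3(BJ)/def2-SVP in the gas phase. Going from electronic energy to free energy (low modes after Grimme, 1 atm) at B3LYP-D3(BJ)/def2-SVP in the gas phase raises the barrier, counted from the separated molecules, by 15.4 kcal/mol.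

That leaves the standard state. With the harmonic treatment, the other standard state brings us to a 27.9 kcal/mol barrier in free energy (harmonic, 1 M) above the separated molecules at ωB97M-V/def2-TZVP//B3LYP-D3(BJ)/def2-SVP in the gas phase. Going from electronic energy to free energy (harmonic, 1 M) at B3LYP-D3(BJ)/def2-SVP in the gas phase raises the barrier, counted from the separated molecules, by 12.7 kcal/mol. With the low modes treated as before, we come to a 28.7 kcal/mol barrier in free energy (low modes after Grimme, 1 M) above the separated molecules at ωB97M-V/def2-TZVP//B3LYP-D3(BJ)/def2-SVP in the gas phase. Going from electronic energy to free energy (low modes after Grimme, 1 M) at B3LYP-D3(BJ)/def2-SVP in the gas phase raises the barrier, counted from the separated molecules, by 13.5 kcal/mol.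

Now we hold the structures still and change the level of theory. On the geometries optimised at B3LYP-D3(BJ)/def2-SVP, the saddle point's and those of the minima on both sides, the barrier in electronic energy above the separated molecules in the gas phase comes to 11.9 kcal/mol at B3LYP-D3(BJ)/def2-SVP, 18.9 kcal/mol at B3LYP/6-31G(d), 10.4 kcal/mol at B3LYP-D3(BJ)/6-31G(d), 14.1 kcal/mol at M06-2X/6-311+G(d,p) and 15.2 kcal/mol at ωB97M-V/def2-TZVP. Taking the levels one at a time, set against B3LYP-D3(BJ)/def2-SVP, B3LYP/6-31G(d)//B3LYP-D3(BJ)/def2-SVP raises the barrier, counted from the separated molecules, by 7.0 kcal/mol, both in electronic energy in the gas phase. Next on the board, set against B3LYP-D3(BJ)/def2-SVP, B3LYP-D3(BJ)/6-31G(d)//B3LYP-D3(BJ)/def2-SVP lowers the barrier, counted from the separated molecules, by 1.5 kcal/mol, both in electronic energy in the gas phase. We write up the last comparison too: set against B3LYP-D3(BJ)/def2-SVP, M06-2X/6-311+G(d,p)//B3LYP-D3(BJ)/def2-SVP raises the barrier, counted from the separated molecules, by 2.2 kcal/mol, both in electronic energy in the gas phase.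

What happens when the molecules leave the vacuum? Going from the gas phase to a conductor-like polarizable continuum model of toluene at B3LYP-D3(BJ)/def2-SVP, in electronic energy, moves the barrier, counted from the separated molecules, by 0.4 kcal/mol, which counts as about the same. We try a second model of that solvent. Going from the gas phase to the SMD (solvation model based on density) continuum model of toluene at B3LYP-D3(BJ)/def2-SVP, in electronic energy, moves the barrier, counted from the separated molecules, by 0.2 kcal/mol, which counts as about the same. Then we turn to a second solvent. Going from the gas phase to the SMD (solvation model based on density) continuum model of acetonitrile at B3LYP-D3(BJ)/def2-SVP, in electronic energy, lowers the barrier, counted from the separated molecules, by 1.5 kcal/mol.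

Where does the step lead, once the ring is closed? The step shows a reaction energy in electronic energy between the minima at the two ends of the path at B3LYP-D3(BJ)/def2-SVP in the gas phase that comes to -22.3 kcal/mol. The path shows a reaction energy in electronic energy between the minima at the two ends of the path at ωB97M-V/def2-TZVP//B3LYP-D3(BJ)/def2-SVP in the gas phase that comes to -25.5 kcal/mol.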